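`Cl[C:4]1=[CH:2]C[CH:6]=[CH:7]1.FC(F)[CH:8]=[O:1]>>FC(F)[C@@H:8]1[C@H:2]2C[C@H:6]([CH:7]=[C:4]2Cl)[O:1]1`

`Cl[C:4]1=[CH:2]C[CH:6]=[CH:7]1.c1coc([CH:8]=[O:1])n1>>Cl[C:4]1=[CH:7][C@@H:6]2C[C@H:2]1[C@H:8](c1ncco1)[O:1]2`

The two reactions shown share their class: either one, taken from left to right as drawn, is a hetero-Diels-Alder reaction of a diene with a heterodienophile.

One swap separates the two drawings: the group on C8 is difluoromethyl in the difluoromethyl member and oxazol-2-yl in the oxazol-2-yl member. Left-hand side, both members: a five-membered chlorocyclopentadiene ring with chlorine on C4 and the diene carbons C2, C4, C7 and C6, plus an aldehyde whose carbonyl is C8-O1. Right-hand side, both members: one bicyclic molecule. Its six-membered ring runs C2, C4, C7, C6, O1, C8, and the methylene carbon of the old five-membered ring bridges C2 and C6.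

Bond changes, told once for both members. C2-C8 forms. C6-O1 forms. C2-C4 drops to a single bond, C7-C6 drops to a single bond, and C8-O1 drops to a single bond. C4-C7 rises to a double bond.

Now the swapped group. On the left it sits directly on C8, the aldehyde carbon; on the right it sits on C8 again, now a ring carbon bonded to C2 and O1. So on both sides it stands on an atom whose bonds change. The difluoromethyl group is attached through the carbon bearing both fluorines, the oxazol-2-yl group through the ring carbon between oxygen and nitrogen.

The structures of reactants and products were optimised once, at B3LYP-D3(BJ)/def2-SVP, and both levels use them; lower means further towards the negative; at 1.0 kcal/mol or less apart, two reaction energies are too close to call; for both members the reaction energy is taken between the separate, relaxed molecules of the two sides, right-hand side less left-hand side; what is compared throughout is the electronic reaction energy in the gas phase.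

Taken at B3LYP-D3(BJ)/def2-SVP, the reaction energy is -18.1 kcal/mol in the difluoromethyl member's case and -10.4 kcal/mol in the oxazol-2-yl member's, so that the difluoromethyl member lies 7.7 kcal/mol lower.

For the reaction energy at ωB97M-V/def2-TZVP the calculation returns -19.1 kcal/mol for the difluoromethyl member and -13.5 kcal/mol for the oxazol-2-yl member; the difference comes to 5.6 kcal/mol, and the lower value belongs to the difluoromethyl member.

On paper, the oxazol-2-yl member's reaction forwards and the difluoromethyl member's backwards add up to an exchange, whose energy is the oxazol-2-yl member's reaction energy less the difluoromethyl member's.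

As the level changes, the difluoromethyl member's reaction energy shifts by -1.0 kcal/mol, the oxazol-2-yl member's by -3.1 kcal/mol; the difference between the two changes by 2.1 kcal/mol, from +7.7 kcal/mol to +5.6 kcal/mol.

In this class, where 1,499 pairs of 1,358 reactions are counted, one reaction energy shifts by 1.3 kcal/mol and a pair's difference by 0.5 kcal/mol (median sizes); in eight pairs out of ten the difference changes by 1.3 kcal/mol at most; ranking is possible at B3LYP-D3(BJ)/def2-SVP for 1,075 pairs: at ωB97M-V/def2-TZVP the ranking comes out the same in 960, opposite in 2, too close to call in 113; this pair is one of the pairs counted for the class.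

If a further pair from the class is to be judged, take the difference at ωB97M-V/def2-TZVP to be its value at B3LYP-D3(BJ)/def2-SVP: within 1.3 kcal/mol of that value eight times out of ten; the lower member stays the lower in 960 of 1,075 pairs that can be ranked; one reaction energy alone shifts by 1.3 kcal/mol in the median, at least double the 0.5 kcal/mol of a difference; the accuracy of either level is not what these counts test.

Held against that rule, this pair's difference changes by 2.1 kcal/mol, outside the rule's 1.3 kcal/mol; the ranking is the same both times: the difluoromethyl member lies lower at B3LYP-D3(BJ)/def2-SVP and at ωB97M-V/def2-TZVP.

How often such an estimate holds was counted on some computed cases of the class; for further cases it may hold less often.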